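How even is the bond making at the transition state of this step? I begin with the drawing, and I read nothing into it beyond what it shows. Here is the step as drawn: `C(/[CH:9]=[CH:4]/c1ccccc1O)(=O)c1ccncc1.C1[CH:3]=[CH:5][CH:8]=[CH:2]1.FC(F)(F)c1cc(C(F)(F)F)cc(NC(Nc2cc(cc(C(F)(F)F)c2)C(F)(F)F)=S)c1>>c1(c([C@H:4]2[C@H:3]3[CH:5]=[CH:8][C@@H:2]([C@@H:9]2C(c2ccncc2)=O)C3)cccc1)O.FC(c1cc(NC(Nc2cc(cc(c2)C(F)(F)F)C(F)(F)F)=S)cc(C(F)(F)F)c1)(F)F`

This is a Diels-Alder reaction of an unsaturated carbonyl compound with a thiourea beside it.

I take the substrate. Its alkene joins C9 and C4. C9 carries the carbonyl group, and the carbonyl carbon carries a pyridine ring. C4 carries a phenyl ring with a hydroxyl group on the ring carbon next to the attachment. The two alkene carbons therefore bear different groups.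

Now the cyclopentadiene. It is a five-membered ring with one methylene carbon. That carbon is bonded to C3 and to C2. C3 is double-bonded to C5, C8 is double-bonded to C2, and a single bond joins C5 and C8.

Next, the diaryl thiourea. Each nitrogen carries a hydrogen and an aryl ring, and each aryl ring carries two trifluoromethyl groups. It stands on both sides of the arrow, drawn the same.

What has to change? C4-C3 forms. C9-C2 forms. C9-C4 becomes a single bond. C3-C5 turns into a single bond, C8-C2 falls to a single bond, and C5-C8 becomes double. In the product, the methylene carbon bridges C3 and C2.

Three questions are open. Which new bond is the shorter at the saddle point? What bond orders go with those lengths? How large is the barrier? Coordinates and energies rest on OrbMol v2 (a neural network potential). The potential approximates ωB97M-V with def2-TZVPD. A small network trained on related steps at the potential's target DFT level corrected geometries and energies alike.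

I take the lengths now. C9-C2 in the transition state, 2.58 Å, is longer than C4-C3, 2.01 Å. For comparison, the product has a C4-C3 distance of 1.56 Å at the product end and C9-C2 at 1.58 Å at the end of the path.

Bond orders come next. Wiberg bond orders were taken from GFN2-xTB. The new bonds carry a bond order of 0.40 for C4-C3 at the saddle point and a bond order of 0.15 for C9-C2. The alkene bond shows a bond order of 1.36 for C9-C4. The diene ring shows a bond order of 1.41 for C3-C5, a bond order of 1.35 for C5-C8 and a bond order of 1.57 for C8-C2.

That settles the geometry, and I turn to the energy.

The measure is gas-phase electronic energy, from the minimum on the reactant side; at the start of the path the molecules lie together as one complex.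

How high is the climb? The calculation arrives at a barrier of 14.9 kcal/mol. Where does the step end? That leaves an energy of reaction of -22.8 kcal/mol from one end of the path to the other, with the products still together as one complex. Only one starting conformer and arrangement of the partners was followed. The drawing leaves out a hydrogen bond from a hydrogen on nitrogen of the diaryl thiourea to a carbonyl oxygen, present at all three points. A hydrogen bond that is not drawn joins a hydroxyl hydrogen to a sulfur of the diaryl thiourea at all three points. The carbonyl group on the alkene lies away from the diene (exo), and the other approach is not told here.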